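In `Cc1ccc(C[C:3]#[CH:8])cc1.C[S:7][OH:1]>>Cc1ccc(C[C:3](=[CH2:8])[S@:7](C)=[O:1])cc1`, the alkyne carbon C3 bears a methylene group that leads to a benzene ring with a methyl group on its opposite carbon, and its neighbour C8 is the terminal carbon, bearing one hydrogen. On the other molecule S7 bears a methyl group and O1, and O1 bears H1, so the hydrogen to be moved and the sulfur to be attached sit on adjacent atoms. Partner A is `[CH:8]#[C:3]Cc1ccc(C)cc1`, which bears C3 and C8, and partner B is `C[S:7][OH:1]`, which bears O1, H1 and S7. The step drawn here, read from left to right, is a syn addition of a sulfenic acid to an alkyne over five centres, giving the vinyl sulfoxide.

Read from the drawing, C8-H1 and C3-S7 form and O1-H1 breaks, while C8-C3 goes from a triple to a double bond and S7-O1 from a single to a double bond. Three questions stand open. How far has each of the forming and breaking bonds come at the saddle point? Does the hydrogen shift run as one motion with the attachment of sulfur, or does the path pass through an intermediate? Which partner gives electrons to the other?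

The optimised saddle point has a single imaginary frequency of 815i cm-1 and C8-H1 at 1.46 Å and C3-S7 at 2.37 Å and O1-H1 at 1.15 Å at the transition state. These stand against an O1-H1 distance of 0.98 Å at the reactant end of the path, a C8-H1 distance of 1.10 Å at the product end of the path and a C3-S7 distance of 1.84 Å. The charges are IAO charges and the bond orders are of Wiberg's kind, in the IAO basis. Bond by bond, C8-H1 has made 37% of its change in bond order at the transition state, C3-S7 has made 46% of its change in bond order and O1-H1 has made 38% of its change in bond order. On average the three forming and breaking bonds stand at 40% of their change in bond order, and the transition state is central. The two bonds of the moving hydrogen can be read on their own: O1-H1 and C8-H1 are about equally far along at the transition state, and along the path O1-H1 and C8-H1 change together. For the path as a whole, the path runs in one stage. What moves as the system crosses the saddle point? C8-H1 makes up 55% of the stretching of the three forming and breaking bonds in the imaginary mode, O1-H1 makes up 44% of the stretching of the three forming and breaking bonds in the imaginary mode and C3-S7 makes up 2% of the stretching of the three forming and breaking bonds in the imaginary mode.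

The direction of electron flow can be read from two quantities, and the frontier orbitals come in here: the gap from the HOMO of partner B to the LUMO of partner A at B3LYP-D3(BJ)/def2-SVP, 5.8 eV, is smaller than the gap from the HOMO of partner A to the LUMO of partner B at B3LYP-D3(BJ)/def2-SVP, 6.4 eV. In the calculation, partner B has given up 0.16 e of charge at the transition state, and partner A has taken up 0.16 e of charge at the transition state.

How high does the step lie, and where does it end? Barriers are counted from the complex of the two partners; unless something else is named they are given in electronic energy, in the gas phase, at B3LYP-D3(BJ)/def2-SVP. In the calculation, level after level on the same structures (the saddle point and the minima on both sides, from B3LYP-D3(BJ)/def2-SVP), the barrier in electronic energy above the complex of the two partners in the gas phase reads 14.9 kcal/mol at B3LYP-D3(BJ)/def2-SVP, 21.6 kcal/mol at M06-2X/6-311+G(d,p), 19.3 kcal/mol at M06-2X/def2-TZVP and 18.5 kcal/mol at ωB97M-V/def2-TZVP. The calculation places the end of the step at a reaction energy of -16.9 kcal/mol between the minima at the two ends of the path, in electronic energy at B3LYP-D3(BJ)/def2-SVP in the gas phase.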